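Notes to self, for rereading. Bonds to sort out in `Fc1ccccc1[C@@H:4]([F:6])[CH2:3][SiH3:8]>>Fc1ccccc1[CH:4]=[CH2:3].[F:6][SiH3:8]`: Si8-F6 has to form, while Si8-C3 and C4-F6 have to break. The step drawn here, read from left to right, is a four-centre beta-elimination of a 2-substituted ethylsilane.

Take the reactant, `Fc1ccccc1[C@@H:4]([F:6])[CH2:3][SiH3:8]`, atom by atom. The chain has two carbons. C4 is the benzylic carbon: it carries F6, one hydrogen, C3 and the aryl ring, and it is drawn as a stereocentre. C3 is a methylene carbon sitting between C4 and Si8. Si8 is the silicon of a silyl group with three hydrogens, and its one bond to carbon is Si8-C3. Si8 carries nothing beyond those hydrogens and C3, and C3 carries nothing beyond its two hydrogens, C4 and Si8.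

The substituent to note down is the aryl group on C4. It is a benzene ring with another fluorine on the ring carbon next to the point of attachment, ortho to the chain. Keep the two fluorines apart: F6 is the one on the chain, the one that changes partner. The ring fluorine carries no label and is drawn unchanged on both sides.

Now the two products. `[CH2:3]=[CH:4]c1ccccc1F` is the ortho-fluorinated styrene: C3 and C4 are its two alkene carbons, and C3-C4 rises to a double bond. C3 ends as a terminal methylene, C4 keeps its hydrogen and the aryl ring, and the stereocentre is gone. `[F:6][SiH3:8]` is fluorosilane: Si8 with its three hydrogens, now bonded to F6.

Bookkeeping: one molecule goes in and two come out. Si8 trades C3 for F6 and has four neighbours in both structures. Every hydrogen stays on the atom that held it in the drawing, and the benzene ring stays untouched. In the reactant the reacting atoms run F6, C4, C3, Si8 in a row, and the new Si8-F6 bond links the two ends of that row.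

How far along its path does the saddle point of this step lie, and where does that stand among steps of its class?

Energies are electronic, at B3LYP-D3(BJ)/def2-SVP in the gas phase, counted from the minimum at the reactant end of the path; how far a bond has come means the share made of its change in Wiberg bond order between the path's two ends. 28.8 kcal/mol up to the saddle point, -17.6 kcal/mol from end to end of the path. At the saddle point Si8-F6 measures 1.88 Å (bond order 0.34), Si8-C3 measures 2.06 Å (bond order 0.59) and C4-F6 measures 1.94 Å (bond order 0.29). 49%: so far, on the mean, the three forming and breaking bonds have come at the saddle point; over 117 steps of the class, computed alike, the median is 54%, and the middle eight tenths run from 51% to 58%: this step lies under the lower end of that span. Cut in two at their median reaction energy, -7.2 kcal/mol, these steps stand so: the more downhill half has its saddle points at a median of 54%, the other half at 55%: within a point of each other: in this class the two halves do not part; this step is of the more downhill half. Three classes, computed alike and ordered by their median reaction energies, each with that median and, behind it, the median of how far the bonds have come at its saddle points: a 1,3-dipolar cycloaddition of a nitrile oxide to a nitrile, 69 steps: -52.6 kcal/mol, 21%; a 1,3-dipolar cycloaddition of an azimine to an alkene, 227 steps: -29.2 kcal/mol, 38%; this step's class, 117 steps: -7.2 kcal/mol, 54%. Eight of ten or more of the steps of this step's class keep within 4 points of its median; allow for as much on a next step of the class.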